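Which bonds have to be made and broken, and between which labelled atoms, when this open chain closes to a ring?

The step as drawn is `CO/[C:4](=[N:7]\C)[N-:6][N+:5]#[C:9]c1ccc(F)cc1>>CO[c:4]1[n:7](C)[c:9](-c2ccc(F)cc2)[n:5][n:6]1`. As drawn, from left to right, this step is a ring closure of an N-imidoyl nitrile imine to a 4H-1,2,4-triazole.

C9-N7 is the one bond to be made, and it joins the two ends of the chain. No atom leaves a partner, and the bonds that are lost are parts of multiple bonds. C4-N7 drops to a single bond. C9-N5, a triple bond in the reactant, is a double bond in the product when the ring is written with localised bonds. N6-C4 rises to a double bond.

The reactant is an open chain that runs N7, C4, N6, N5, C9. N7 is doubly bonded to C4 and bears a methyl group. C4 bears a methoxy group and is singly bonded to N6. N6 carries a formal negative charge, and its neighbour N5 carries a formal positive charge. C9 is the far end of the chain. It has two neighbours, N5 and a carbon of the para-fluorophenyl group.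

The product is a five-membered ring of two carbon atoms and three nitrogen atoms, and none of its atoms carries a formal charge. In the ring C9 has three neighbours: N5, N7 and a carbon of the para-fluorophenyl group. N5 and N6 are the adjacent pair of ring nitrogens, and neither bears a substituent. N7 stands between C4 and C9, and its three bonds all go to carbon.

A reaction energy is the difference between the reactant and the product, each at its lowest located minimum; the comparison is of electronic energies in the gas phase; the geometries come from B3LYP-D3(BJ)/def2-SVP and stay the same at both levels. From B3LYP-D3(BJ)/def2-SVP to ωB97M-V/def2-TZVP this step's reaction energy goes from -51.0 kcal/mol to -58.6 kcal/mol, a shift of -7.6 kcal/mol. For this class (65 counted steps), the median shift is -7.5 kcal/mol and eight of ten fall between -8.4 kcal/mol and -6.3 kcal/mol; this step, one of those counted, lies inside that span. On a further step of the class, the class's rule gives that step's reaction energy at ωB97M-V/def2-TZVP as the one at B3LYP-D3(BJ)/def2-SVP less 7.5 kcal/mol, allowing 1.2 kcal/mol (how far that span reaches from its median); the margin tells how well the one level can stand in for the other in this class, not how accurate either is. For this step the rule yields -51.0 kcal/mol less 7.5 kcal/mol, that is -58.5 kcal/mol; the calculation at ωB97M-V/def2-TZVP has -58.6 kcal/mol, a gap of 0.1 kcal/mol, inside the margin; taken over unchanged, the value at B3LYP-D3(BJ)/def2-SVP would lie 7.6 kcal/mol from the one at ωB97M-V/def2-TZVP.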